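Looking at `Cl[c:9]1o[cH:3][cH:4][cH:5]1.CS(=O)(=O)[C:1]#[C:7]c1ccccc1>>CS(=O)(=O)[C:1]1=[C:7](c2ccccc2)[C@@:9]2(Cl)O[C@@H:3]1[CH:4]=[CH:5]2`, the forecaster thought of the furan ring as the diene and of the triple bond as the dienophile. It reasoned that both new bonds would form in one step but that the substituents would make the two ends unequal. The methylsulfonyl group on C1 was thought to pull electron density out of the alkyne and, mistakenly, to make C1 the more electrophilic end, which in an alkynyl sulfone is the far carbon, C7. The phenyl ring on C7 should spread the remaining density and partly shield that end. The forecaster reasoned that the chlorine on C9 would withdraw electrons and give a little back. The forecaster expected the chlorine and the ring oxygen to concentrate nucleophilic character at the unsubstituted end, C3. The forecaster concluded that C3 would pair with C1 and that this bond would be the more advanced one at the transition state. C9-C7 would join the two most substituted atoms, and it was expected to lag. The forecaster pictured C3-C1 as clearly the shorter contact and C9-C7 as stretched out beyond it.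

The forecaster judged furan a reluctant diene that would have to sacrifice the special stability of its ring. The chlorine was expected to do little to help. The sulfone should activate the alkyne, but the phenyl group should add cost and was expected to lose conjugation with a pyramidal C7, a mistaken picture, since that carbon goes from linear to trigonal, not pyramidal. The linear alkyne would also have to bend, and that too should cost energy. These points should come together in a single estimate for the electronic barrier. Bond formation was expected to be partial at both ends, so the transition state should stand roughly central along the path.

As drawn, from left to right, this step is a Diels-Alder reaction with an alkyne as the dienophile.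

A second start with the sulfonyl group turned by a quarter turn about its bond to the alkyne carbon fell back into the same saddle point (b3lyp-d3bj with def2-svp), so no second one was found, and only this one turn was tried.

The reacting atoms sit on two molecules: partner A is `Cl[c:9]1[cH:5][cH:4][cH:3]o1`, which bears C3, C4, C5 and C9, and partner B is `CS(=O)(=O)[C:1]#[C:7]c1ccccc1`, which bears C1 and C7. On the drawing, C9 carries the chlorine and C3 a hydrogen, and both are bonded to the ring oxygen. C1 carries the methylsulfonyl group and C7 the phenyl ring. C9-C7 and C3-C1 are the two bonds that form, and they close a six-membered carbon ring that the oxygen bridges in the product. C5-C4 rises to a double bond, and C9-C5 and C4-C3 each drop to a single bond. C7-C1 goes from triple to double.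

How long are the two new contacts at the top of the path? The optimised saddle point has a single imaginary frequency of 357i cm-1. At the chlorine-bearing end the structure has C9-C7 at 2.54 Å at the transition state. The forecast of 2.50 Å for C9-C7 turned out 0.04 Å too short, which counts as a hit. At the other end of the forming ring the structure has C3-C1 at 1.87 Å. The forecast of 2.15 Å for C3-C1 turned out 0.28 Å too long. For scale, the adduct has C9-C7 at 1.58 Å at the product end of the path and C3-C1 at 1.55 Å.

How far have the bonds come by that point? Bond orders give a second measure of the same two contacts, and by bond order is meant the Wiberg bond order in the IAO basis, by charge the IAO charge, at B3LYP-D3(BJ)/def2-SVP. The saddle point shows a bond order of 0.21 for C9-C7 at the transition state and a bond order of 0.54 for C3-C1. C9-C7 stands at 22% of its change in bond order, and C3-C1 stands at 56% of its change in bond order. The two forming bonds have made 39% of their change in bond order on average. The blind forecast that the transition state would be central does not hold: the saddle point is early. Of the stretching of the two forming bonds in the imaginary mode, C3-C1 makes up 72%. Along the path the bonds change in one stage.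

What about the bonds of the old ring and the old alkyne? Within partner A the saddle point carries a bond order of 1.51 for C5-C4 at the transition state, a bond order of 1.34 for C9-C5 and a bond order of 1.23 for C4-C3. Partner B keeps a bond order of 2.26 for C7-C1.

Where has the charge gone? Partner A has given up 0.21 e of charge at the transition state, and partner B has taken up 0.21 e of charge at the transition state. At the phenyl-bearing carbon the calculation has C7 with a charge of 0.05 e at the reactant end of the path and C7 with a charge of -0.05 e at the transition state.

That leaves the energy, the figure a chemist wants in order to judge the step. Here the level is ωB97M-V/def2-TZVP//B3LYP-D3(BJ)/def2-SVP in the gas phase, energies are told in electronic energy and a barrier is measured from the separated molecules, save where something else is named. Across the whole step the calculation arrives at a reaction energy that comes to -23.6 kcal/mol in electronic energy between the separate, relaxed molecules of the two sides at ωB97M-V/def2-TZVP//B3LYP-D3(BJ)/def2-SVP in the gas phase. The climb can be taken apart into what each molecule pays and what the pair gets back. Partner A carries an electronic distortion energy of partner A of 18.3 kcal/mol at B3LYP-D3(BJ)/def2-SVP in the gas phase. Partner B carries an electronic distortion energy of partner B of 10.2 kcal/mol at B3LYP-D3(BJ)/def2-SVP in the gas phase. Against these stands an electronic interaction energy of -21.2 kcal/mol between the two distorted partners at the transition state at B3LYP-D3(BJ)/def2-SVP in the gas phase. The 18.3 kcal/mol of electronic energy to distort partner A, the 10.2 kcal/mol of electronic energy to distort partner B and the electronic interaction energy of -21.2 kcal/mol between them add up to the barrier of 7.3 kcal/mol in electronic energy above the separated molecules at B3LYP-D3(BJ)/def2-SVP in the gas phase. The height of the step comes out as a 16.1 kcal/mol barrier in electronic energy above the separated molecules at ωB97M-V/def2-TZVP//B3LYP-D3(BJ)/def2-SVP in the gas phase. The blind forecast of 24.0 kcal/mol for the barrier in electronic energy above the separated molecules at ωB97M-V/def2-TZVP//B3LYP-D3(BJ)/def2-SVP in the gas phase turned out 7.9 kcal/mol too high.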